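Let us put the step on the board, `CCCN(c1ccncc1)n1cccc1/[CH:11]=[N:9]/c1ccc(F)cc1.C/[CH:10]=[CH:7]\[N:5]1CCC[C@H]1[C:1](=O)[OH:4]>>CCCN(c1ccncc1)n1cccc1[C@@H:11]([NH:9]c1ccc(F)cc1)[C@@H:10](C)/[CH:7]=[N+:5]1\CCC[C@H]1[C:1](=O)[O-:4]`, and name the bonds: C11-C10 forms, N9-H4 forms, H4-O4 breaks. The reaction is an addition of a proline enamine to an imine. In the substrate, C11 carries a pyrrole ring, N9 carries a fluorophenyl ring, and C11 is double-bonded to N9. In the propanal proline enamine, C10 bears a methyl group, N5 belongs to the proline ring, and the acid group holds H4 on O4. On the product side, C7-C10 drops to a single bond, N5-C7 rises to a double bond and C11-N9 drops to a single bond. The product carries a formal positive charge on N5 and a formal negative charge on O4, with the former H4 now on N9.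

How high is the saddle point of this step? And when we say "the barrier", which number do we mean? We fix the convention for our figures: read electronic energy, gas phase, counted from the separated molecules, unless said otherwise. Geometries and energies come from OrbMol v2, a neural network potential. On the board we now write a barrier that comes to 2.5 kcal/mol above the separated molecules, in electronic energy. Only one starting conformer was followed.

Next comes the kind of energy. The treatment of low modes after Grimme gives each vibration an entropy between that of a harmonic oscillator and that of a free rotor, the softer the vibration the closer to the rotor, while zero-point energy and enthalpy stay harmonic. With that treatment we write a barrier that comes to 20.0 kcal/mol above the separated molecules, in free energy (298 K, 1 atm, low modes after Grimme). Free energy in place of electronic energy raises the barrier, counted from the separated molecules, by 17.5 kcal/mol. Most of that rise is the price of joining two freely moving molecules into one.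

From where is that barrier counted? The substrate and the propanal proline enamine are two partners, and our one saddle point gets two counts. Counted from the complex of the two partners the barrier in electronic energy is 13.1 kcal/mol higher than counted from the separated molecules. For this saddle point the board now shows a barrier that comes to 15.6 kcal/mol above the complex of the two partners, in electronic energy. The free-energy column carries a barrier that comes to 17.4 kcal/mol above the complex of the two partners, in free energy.

And where does the step lead? The step has a -0.6 kcal/mol reaction energy between the minima at the two ends of the path (a count from the complex of the reactants, not from the separated molecules), in electronic energy. The potential was trained to reproduce ωB97M-V/def2-TZVPD results. A fit to DFT on like steps lowered the energy of the saddle point by three tenths of a kcal/mol.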